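I start with the two molecules as drawn. One is the azide `N#CC[N:8]=[N+:5]=[N-:3]`. Its inner nitrogen N8 carries a methylene group, and that methylene carries a cyano group. N5 sits in the middle with a formal positive charge. N3 is the free end with a formal negative charge. The other molecule is the alkyne `CO[C:4]#[CH:9]`. C4 bears a methoxy group. C9 bears only a hydrogen.

Now the product, `CO[c:4]1[n:8](CC#N)[n:5][n:3][cH:9]1`. It is a ring of five atoms as drawn. I read round it: C4, N8, N5, N3, C9. So the substituted nitrogen has joined the substituted carbon. N8-C4 forms. N3-C9 forms. That makes two new bonds. The triple bond C4-C9 is no longer triple in the product. The methoxy group and the cyanomethyl group end up on neighbouring ring atoms.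

At the saddle point the reacting atoms form a ring of five atoms. I take that as given and move on to energies.

I need a convention before any energy, and it is this: what follows is electronic energy at B3LYP-D3(BJ)/def2-SVP in the gas phase wherever nothing else is named, with each barrier counted from the separated molecules. The saddle point and the minima on both sides were optimised at B3LYP-D3(BJ)/def2-SVP. Every other level is a single point on those geometries.

What is open? How does the barrier differ when I change the level? Which way does each change go, and by how much? How high is the barrier at each level?

I take the shifts one by one, keeping the order of the names. I begin with the plain variant in the Pople basis: going from B3LYP-D3(BJ)/def2-SVP to B3LYP/6-31G(d)//B3LYP-D3(BJ)/def2-SVP, in electronic energy in the gas phase, raises the barrier, counted from the separated molecules, by 4.2 kcal/mol. Next I keep that basis and put the dispersion term in: going from B3LYP-D3(BJ)/def2-SVP to B3LYP-D3(BJ)/6-31G(d)//B3LYP-D3(BJ)/def2-SVP, in electronic energy in the gas phase, moves the barrier, counted from the separated molecules, by 0.9 kcal/mol, which counts as about the same. Then I go to the triple-zeta basis: going from B3LYP-D3(BJ)/def2-SVP to B3LYP-D3(BJ)/def2-TZVP//B3LYP-D3(BJ)/def2-SVP, in electronic energy in the gas phase, raises the barrier, counted from the separated molecules, by 3.9 kcal/mol. I hold that basis and change the method: going from B3LYP-D3(BJ)/def2-SVP to PBE0-D3(BJ)/def2-TZVP//B3LYP-D3(BJ)/def2-SVP, in electronic energy in the gas phase, raises the barrier, counted from the separated molecules, by 3.4 kcal/mol. One level remains: going from B3LYP-D3(BJ)/def2-SVP to ωB97X-D/def2-TZVP//B3LYP-D3(BJ)/def2-SVP, in electronic energy in the gas phase, raises the barrier, counted from the separated molecules, by 7.9 kcal/mol.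

Now the barriers themselves, side by side. For this cycloaddition the barrier in electronic energy above the separated molecules in the gas phase, always with the saddle point and the minima on both sides as optimised at B3LYP-D3(BJ)/def2-SVP, comes to 11.4 kcal/mol at B3LYP-D3(BJ)/def2-SVP, 15.6 kcal/mol at B3LYP/6-31G(d), 10.4 kcal/mol at B3LYP-D3(BJ)/6-31G(d), 15.3 kcal/mol at B3LYP-D3(BJ)/def2-TZVP, 14.7 kcal/mol at PBE0-D3(BJ)/def2-TZVP and 19.3 kcal/mol at ωB97X-D/def2-TZVP.

The reaction energies get their own pass, in the same order. The geometry's own level has a reaction energy in electronic energy between the separate, relaxed molecules of the two sides at B3LYP-D3(BJ)/def2-SVP in the gas phase that comes to -81.1 kcal/mol. The second entry is a reaction energy in electronic energy between the separate, relaxed molecules of the two sides at B3LYP/6-31G(d)//B3LYP-D3(BJ)/def2-SVP in the gas phase that comes to -77.4 kcal/mol. With the dispersion term there is a reaction energy in electronic energy between the separate, relaxed molecules of the two sides at B3LYP-D3(BJ)/6-31G(d)//B3LYP-D3(BJ)/def2-SVP in the gas phase that comes to -82.7 kcal/mol. The next single point has a reaction energy in electronic energy between the separate, relaxed molecules of the two sides at B3LYP-D3(BJ)/def2-TZVP//B3LYP-D3(BJ)/def2-SVP in the gas phase that comes to -72.9 kcal/mol. After it stands a reaction energy in electronic energy between the separate, relaxed molecules of the two sides at PBE0-D3(BJ)/def2-TZVP//B3LYP-D3(BJ)/def2-SVP in the gas phase that comes to -83.6 kcal/mol. The final single point has a reaction energy in electronic energy between the separate, relaxed molecules of the two sides at ωB97X-D/def2-TZVP//B3LYP-D3(BJ)/def2-SVP in the gas phase that comes to -79.6 kcal/mol.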